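`N#CC[C@@H:8]1[CH:2]=[CH:6][CH2:1][N:3]=[N:5]1>>N#CC/[CH:8]=[CH:2]/[CH:6]=[CH2:1].[N:3]#[N:5]`

`c1cc([C@H:8]2[CH:2]=[CH:6][CH2:1][N:3]=[N:5]2)co1>>c1cc(/[CH:8]=[CH:2]/[CH:6]=[CH2:1])co1.[N:5]#[N:3]`

As drawn, from left to right, either reaction is a retro-Diels-Alder loss of dinitrogen from a 3,6-dihydropyridazine to a diene.

What stays the same in both reactions is the core: the cyanomethyl member and the 3-furyl member each start from a six-membered ring that holds two adjacent nitrogen atoms joined by a double bond, along with one carbon-carbon double bond. Going round the ring, N5 is bonded to C8, C8 to C2, C2 by the double bond to C6, C6 to C1, C1 to N3, and N3 by the double bond back to N5. C1 is a methylene carbon; C8 carries one hydrogen and the substituent. In both reactions two bonds break, C8-N5 and C1-N3, and no bond forms between atoms that were unbonded. N3-N5 rises to a triple bond. In the carbon chain, C8-C2 rises to a double bond, C6-C1 rises to a double bond, and C2-C6 drops to a single bond. The one group that differs stands on C8, an atom that loses a bond: a cyanomethyl group, whose methylene carbon links the cyano group to C8, or a 3-furyl group, joined to C8 through a ring carbon of the furan. The products are dinitrogen and a diene with that group on its C8 end and with C1 as its terminal methylene.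

The zero of both barriers is the reactant at its lowest located minimum; the energies in both media rest on the geometries optimised in the gas phase; every barrier below is an electronic energy at B3LYP-D3(BJ)/def2-SVP; a gap is called only where it is larger than 1.0 kcal/mol. In the gas phase one finds a barrier of 9.4 kcal/mol for the cyanomethyl member and of 5.8 kcal/mol for the 3-furyl member; the gap is 3.6 kcal/mol, and the lower barrier is the 3-furyl member's. The barriers in a conductor-like polarizable continuum model of toluene are 10.2 kcal/mol for the cyanomethyl member and 6.3 kcal/mol for the 3-furyl member, a gap of 3.9 kcal/mol with the 3-furyl member as the lower. Between the gas phase and the conductor-like model of toluene the two barriers move by +0.8 kcal/mol (the cyanomethyl member) and +0.5 kcal/mol (the 3-furyl member); the gap between the two, counted as the 3-furyl member's barrier less the cyanomethyl member's, changes from -3.6 kcal/mol to -3.9 kcal/mol, by 0.3 kcal/mol. Taking the counted pairs of the class together, 315 pairs of 253 reactions, a barrier's move has a median size of 1.1 kcal/mol, a gap's move one of 0.2 kcal/mol, and eight of ten gaps move by no more than 0.4 kcal/mol; among the 144 pairs with a called gap in the gas phase the order is the same in the conductor-like model of toluene for 127, the other way round for none and too close to call for 17; this pair is one of those counted. If a further pair of this class is in question, the gap in the conductor-like model of toluene is usually found within 0.4 kcal/mol of the gap in the gas phase; against a gap's 0.2 kcal/mol, a barrier's own median move is 1.1 kcal/mol: twice as much or more; these numbers leave aside how near the continuum model comes to the truth. This pair's own move of the gap, 0.3 kcal/mol, lies within the 0.4 kcal/mol of eight in ten; the 3-furyl member has the lower barrier in the gas phase and in the conductor-like model of toluene alike: the order holds.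

How often such an estimate holds was counted on some computed cases of the class; for further cases it may hold less often.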